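Only the structures were open to the forecaster, together with the bonds that change, the level of theory, the medium and the question asked; of the calculation's numbers it saw none. The step as drawn is `[CH:5]#[N+:4][NH-:6].CCOC(=O)[C:7]1=[CH:1]CCCC1>>CCOC(=O)[C@@:7]12CCCC[C@@H:1]1[NH:6][N:4]=[CH:5]2`. The step drawn here, read from left to right, is a 1,3-dipolar cycloaddition of a nitrile imine to an alkene. Partner A is `[CH:5]#[N+:4][NH-:6]`, which bears N4, C5 and N6, and partner B is `CCOC(=O)[C:7]1=[CH:1]CCCC1`, which bears C1 and C7.

The structures can be read directly. In partner A, C5 carries one hydrogen and is triple-bonded to N4, which bears the formal positive charge; N4 is singly bonded to N6, which carries one hydrogen and the formal negative charge. In partner B, the six-membered ring holds the double bond C7-C1; C7 carries the ethyl ester group and C1 carries one hydrogen. Two bonds form, C5-C7 and N6-C1, and a five-membered ring closes onto the six-membered one, sharing C7 and C1. C5-N4 drops to a double bond and C7-C1 drops to a single bond.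

The forecaster reasoned that partner A would be very reactive because only hydrogens sat on its termini. It argued that the trisubstituted ring alkene would cost some of that ease. It also argued that C7 would be the difficult carbon because it would become a quaternary centre bearing the ester. The forecaster judged that the barrier would come from weighing the ease of partner A against that cost at C7. The same reasoning should leave C5-C7 the longer of the two forming bonds at the transition state. The forecaster expected N6-C1 to be the shorter one at the methine carbon C1, and it thought the conjugated ester would support partial positive character there. Both forming bonds should remain distant from their final lengths, and the alkene should be only slightly pyramidalized. The forecaster concluded that the transition state would lie early, and it reasoned that a low barrier and a strongly exothermic ring closure would go with that position.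

The saddle point has a single imaginary frequency of 416i cm-1, and the path runs in one stage. Its reacting atoms form a ring of five atoms, in the s-cis arrangement: the oxygen of the carbonyl group on C7 stands on the same side of its bond to C7 as the double bond C7-C1. The optimised transition state has C5-C7 at 2.31 Å at the transition state. The forecast of 2.30 Å for C5-C7 turned out 0.01 Å too short, which counts as a hit. The other new bond, at the nitrogen end of partner A, comes with N6-C1 at 2.28 Å. The forecast of 2.25 Å for N6-C1 turned out 0.03 Å too short, which counts as a hit. Closing the ring brings these two bonds to C5-C7 at 1.53 Å at the product end of the path and N6-C1 at 1.48 Å.

How far have the bonds come at the saddle point? By bond order is meant the Wiberg bond order in the IAO basis, at B3LYP-D3(BJ)/def2-SVP. C5-C7 stands at 25% of its change in bond order at the transition state, and N6-C1 stands at 29% of its change in bond order. On average the two forming bonds stand at 27% of their change in bond order, with a synchronicity of 0.93 at the transition state. The blind forecast that the transition state would be early holds: the transition state is early. Elsewhere among the reacting atoms, the transition state has a bond order of 2.14 for C5-N4 at the transition state, a bond order of 1.52 for C7-C1 and a bond order of 1.45 for N4-N6. In the motion across the saddle, of the stretching of the two forming bonds in the imaginary mode, C5-C7 makes up 59%.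

The energies come next. What follows is electronic energy at ωB97M-V/def2-TZVP on geometries from B3LYP-D3(BJ)/def2-SVP in the gas phase, with each barrier counted from the separated molecules, wherever nothing else is named. Reshaping the two partners has its price: the electronic distortion energy of partner A at B3LYP-D3(BJ)/def2-SVP in the gas phase, 14.2 kcal/mol, is larger than that of partner B, 5.8 kcal/mol. Against that price stands an electronic interaction energy of -15.7 kcal/mol between the two distorted partners at the transition state at B3LYP-D3(BJ)/def2-SVP in the gas phase. As for the frontier orbitals of the separate partners, the gap from the HOMO of partner A to the LUMO of partner B at B3LYP-D3(BJ)/def2-SVP, 5.6 eV, is smaller than the gap from the HOMO of partner B to the LUMO of partner A at B3LYP-D3(BJ)/def2-SVP, 6.2 eV. The ring closure as a step comes to a -65.8 kcal/mol reaction energy at ωB97M-V/def2-TZVP//B3LYP-D3(BJ)/def2-SVP in the gas phase, in electronic energy, between the separate, relaxed molecules of the two sides. On the geometry level, the climb appears as a 4.2 kcal/mol barrier at B3LYP-D3(BJ)/def2-SVP in the gas phase, in electronic energy, above the separated molecules. With the energies of the text's convention, the step has a 7.7 kcal/mol barrier at ωB97M-V/def2-TZVP//B3LYP-D3(BJ)/def2-SVP in the gas phase, in electronic energy, above the separated molecules. The blind forecast of 11.0 kcal/mol for the barrier in electronic energy above the separated molecules at ωB97M-V/def2-TZVP//B3LYP-D3(BJ)/def2-SVP in the gas phase turned out 3.3 kcal/mol too high.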